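`[c:3]1([n:6]cc(Cl)s1)[NH:5][C:7](=[O:1])[C@@H:4](n1cc(cn1)S(C1CC1)(=O)=O)CC1CCOCC1`

Every bond survives this step, the stereocentre C4 keeps its hand, and one drawing serves for both ends: `[c:3]1([n:6]cc(Cl)s1)[NH:5][C:7](=[O:1])[C@@H:4](n1cc(cn1)S(C1CC1)(=O)=O)CC1CCOCC1`. What happens here is a rotation around the carbon-nitrogen bond in an N-aryl amide. The turning bond joins the amide carbon C7 to N5, and each end carries two neighbours. On the C7 end sit the carbonyl oxygen O1 and the stereocentre C4. C4 holds a hydrogen, a pyrazole through one of its ring nitrogens, and a methylene leading to a six-membered ring with one oxygen opposite the point of attachment. The pyrazole carries a sulfonyl group on a ring carbon, and that sulfonyl ends in a cyclopropyl ring. On the N5 end sit H5 and C3. C3 belongs to a five-membered thiazole ring, bonded there to a sulfur and to N6, with a chlorine on the carbon beside that sulfur. Both geometries and energies were taken from a neural network potential, OrbMol v2. In the starting form C3 stands on the side of O1, and in the final form H5 does.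

The drawing leaves several things open. Which way do the two groups on N5 lean at the top? How far does C7-N5 stretch, and does the carbonyl C7-O1 respond? Does N5 stay flat or fold? Does the thiazole ring stay in the amide plane, and does the C4 end swing along? What does the whole turn cost?

Start with the angles. The dihedral angle O1-C7-N5-H5 passes from about 180° in the starting form to 72° at the top of the barrier and to about 0° in the final form. At the top of the barrier the torsion angle O1-C7-N5-C3 comes to -62°; it is about 0° in the starting form and about -140° in the final form. At the top of the barrier both groups on N5 lean toward O1, one on each face of the carbonyl plane.

Now the bonds along the amide. C7-N5 is 1.36 Å in the starting form, 1.46 Å at the top of the barrier and 1.39 Å in the final form. C7-O1 is 1.21 Å in the starting form, 1.19 Å at the top of the barrier and 1.21 Å in the final form. The angle sum at N5 is 360° in the starting form, about 340° at the top of the barrier and 350° in the final form.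

The neighbours join in. The group joined through N5-C3 turns as well: at the top of the barrier the twist about N5-C3 (zero when flat) comes to about 30°; it is about 0° in the starting form and about 45° in the final form. A turn about C7-C4 comes with the motion.

Last, the energies. Numbers mean gas-phase electronic energy, counted from the starting minimum. The turn passes through a saddle point 16.9 kcal/mol above the start. The path was followed from one initial conformer. The step ends 11.0 kcal/mol above its start. Only one of the two paths over the top was calculated. The final form sits behind a return barrier of 5.9 kcal/mol. OrbMol v2 was built to copy ωB97M-V with def2-TZVPD.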